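Which number is "the barrier" of this step, when one saddle point can be quoted in several ways?

Two bonds matter in `c1ccc(cc1)CNc1[c:9]([Cl:8])nc2c(nc(N(C)C)nc2N2CCCC2)n1.C1C[NH:4]CC1>>[NH+:4]1([c:9]2c(NCc3ccccc3)nc3c(c(N4CCCC4)nc(n3)N(C)C)n2)CCCC1.[Cl-:8]`: C9-N4 forms and C9-Cl8 breaks. In kind, the step is an attack of a neutral amine at a chlorine-bearing heteroaryl carbon. Let us read the structures with care. In the substrate, C9 is a ring carbon that bears Cl8 and is bonded to the carbon carrying the benzylamino group. The pyrrolidine is a five-membered ring, and N4 is its one nitrogen, bearing a hydrogen. In the product, N4 is bonded to C9, keeps that hydrogen and carries a positive charge, while Cl8 stands apart as chloride with a negative charge. How high is the saddle point between these two sides? In which kind of energy is that height told? And from which zero is it counted?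

We need a convention before any number: the zero is the separate molecules, with gas-phase electronic energy, save where noted. The source of the structures and energies is the neural network potential OrbMol v2. In that setting the saddle point has a barrier that comes to 19.4 kcal/mol above the separated molecules, in electronic energy. The barrier belongs to a single initial conformer.

Now take the next kind of energy on hand, free energy, which comes with a choice about soft vibrations. The treatment of low modes after Grimme gives each vibration an entropy between that of a harmonic oscillator and that of a free rotor, closer to the rotor the softer the vibration, while zero-point energy and enthalpy stay harmonic. Free energy (Grimme's treatment of low modes, at 298 K and 1 atm) in place of electronic energy lifts the barrier measured from the isolated molecules by 15.7 kcal/mol. The saddle point then shows a barrier that comes to 35.1 kcal/mol above the separated molecules, in free energy.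

Next, ask from where the count is made. Two partners offer two zeros: the molecules apart, or the two held together as one minimum. Counting from the two partners' complex instead of the isolated molecules adds 9.0 kcal/mol to the electronic barrier. The calculation reports a barrier that comes to 28.4 kcal/mol above the two partners' complex, in electronic energy. The other kind of energy yields a barrier that comes to 30.2 kcal/mol above the two partners' complex, in free energy.

Each of these figures describes the one saddle point; what differs is the kind of energy and the zero. What remains is the product side. This step has a reaction energy that comes to -16.3 kcal/mol from one end of the path to the other, the products lying together as an ion pair (counted from the reactants' complex, not from the isolated molecules), in electronic energy. The potential was built to copy ωB97M-V in def2-TZVPD. To match DFT on steps of this kind, the energy of the saddle point was lowered by three tenths of a kcal/mol.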